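`c1ccc([C:1]#[N+:6][CH2-:8])cc1.C[C:5](C(F)F)=[O:2]`

The bonds to make are C1-C5 and C8-O2, and the drawing of the step holds both: `c1ccc([C:1]#[N+:6][CH2-:8])cc1.C[C:5](C(F)F)=[O:2]>>C[C@:5]1(C(F)F)[C:1](c2ccccc2)=[N:6][CH2:8][O:2]1`. The step drawn here, read from left to right, is a 1,3-dipolar cycloaddition of a nitrile ylide to a carbonyl group.

On the left stand two molecules. The first, `[CH2-:8][N+:6]#[C:1]c1ccccc1`, is the nitrile ylide: a chain of three atoms, C1, N6 and C8, with a triple bond between C1 and N6. C1 carries a phenyl ring, N6 bears a formal positive charge, and C8 is a methylene end with two hydrogens and a formal negative charge. The second, `C[C:5](=[O:2])C(F)F`, is a ketone; its carbonyl carbon C5 carries a methyl group and a difluoromethyl group, and O2 is the carbonyl oxygen. On the right stands one molecule, `C[C@@]1(C(F)F)OCN=C1c1ccccc1`.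

C1-C5 is new, a carbon-carbon single bond between the phenyl-bearing end of the ylide and the carbonyl carbon. C8-O2 is new as well, and joins the methylene end to the carbonyl oxygen. C5-O2 drops to a single bond. The triple bond of the ylide appears as a carbon-nitrogen double bond in the product, and no bond is drawn as gone altogether. The two new bonds close a five-membered ring of C1, N6, C8, O2 and C5, with one oxygen and one nitrogen among its atoms. The formal charges of the ylide are absent from the product. C5 has four different groups in the product and is a stereocentre, drawn as one mirror form.

The class is one in which two molecules become one; geometries, harmonic frequencies and energies are all computed at B3LYP-D3(BJ)/def2-SVP in the gas phase; each reaction energy is the difference between the separate, relaxed molecules of the two sides: what the product side has, less what the reactant side has. This step's reaction energy: -58.6 kcal/mol in electronic energy, -52.9 kcal/mol with zero-point energy; the correction is +5.7 kcal/mol. The correction is a change in zero-point energy, the energy that every vibration keeps even at absolute zero: two molecules end as one, so free motion has turned into further vibrations, and the product side holds more zero-point energy. Across all classes, over 22,029 computed steps in which two molecules become one (none larger than 28 non-hydrogen atoms), the middle one of the corrections is +4.5 kcal/mol; four in five stay between +3.4 kcal/mol and +5.6 kcal/mol; for a similar step of a class not counted here: add 4.5 kcal/mol to its electronic reaction energy; margin 1.1 kcal/mol. That margin comes from the classes counted, most of them cycloadditions, and holds less often outside them. In this class by itself 51 steps are counted: a median correction of +6.0 kcal/mol, with four in five from +5.6 kcal/mol to +6.6 kcal/mol; the step told here stands inside that range. The class's rule gives a further step's reaction energy with zero-point energy as its electronic reaction energy plus 6.0 kcal/mol, give or take 0.6 kcal/mol (how far that range reaches from its median); such a margin covers the correction alone and says nothing of how accurate either reaction energy is. Worked on this step, the rule by the count of molecules gives -54.1 kcal/mol; computed: -52.9 kcal/mol; 1.2 kcal/mol apart, outside the count's margin of 1.1 kcal/mol. With the class known, -58.6 kcal/mol plus 6.0 kcal/mol comes to -52.6 kcal/mol, which leaves 0.3 kcal/mol to the computed -52.9 kcal/mol, inside the class's margin of 0.6 kcal/mol; the nearer estimate is the class's.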